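`CC(C)/[CH:7]=[S+:3]/[O-:5].c1cc([C:6]#[CH:1])co1`

Bonds to make: C7-C6 forms and O5-C1 forms. Bonds to trim: C7-S3 drops to a single bond, and C6-C1 drops from a triple to a double bond. As drawn, nothing breaks outright. The whole change on one line: `CC(C)/[CH:7]=[S+:3]/[O-:5].c1cc([C:6]#[CH:1])co1>>CC(C)[C@@H:7]1[S:3][O:5][CH:1]=[C:6]1c1ccoc1`.

Now the two partners, atom by atom. The sulfur partner is `CC(C)/[CH:7]=[S+:3]/[O-:5]`. It is a chain of three reacting atoms, C7, S3 and O5. C7 carries one hydrogen and an isopropyl group and is double-bonded to S3. S3 carries the formal plus charge and has nothing on it besides C7 and O5. O5 is the terminal oxygen, with the formal minus charge.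

The other partner is `c1cc([C:6]#[CH:1])co1`, a furan ring with an ethynyl group on it. C1 is the terminal carbon and carries one hydrogen. C6 is the inner carbon of the triple bond and is attached directly to the furan. The ring carbon bonded to C6 has no direct bond to the ring oxygen; another ring carbon stands between them. No other substituent sits on the ring.

The product is `CC(C)[C@@H:7]1[S:3][O:5][CH:1]=[C:6]1c1ccoc1`. Walking round its new ring: C7, S3, O5, C1, C6, and back to C7, five atoms in all, with sulfur and oxygen as neighbours. It is drawn with no formal charges. The isopropyl group stays on C7, which keeps its hydrogen and is a stereocentre in the product as drawn. The furan stays on C6, now an alkene carbon of the ring, and the furan itself is drawn unchanged. C1 keeps its hydrogen and is the other alkene carbon, bonded to O5.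

As drawn, this reaction is a 1,3-dipolar cycloaddition of a sulfine (a thiocarbonyl oxide) to an alkyne; a card of that class is counted over 49 such reactions that we have computed ourselves, each with a path that joins its two ends; all of them are computed here along the path that bonds the substituted carbon of the alkyne to the carbon end of the dipole, and vary in the group trans to the oxygen on the thiocarbonyl S-oxide's hydrogen-bearing carbon and in the group on the triple bond. A barrier counts from the separated molecules; all energies are electronic, at ωB97M-V/def2-TZVP//B3LYP-D3(BJ)/def2-SVP in the gas phase. From 14.8 kcal/mol to 23.4 kcal/mol run the middle eight tenths of the card's barriers; the median of all is 16.8 kcal/mol. The card's test on itself: each member is left out in turn and given the median of the others; the mean absolute error is 2.6 kcal/mol, and 53% of the estimates lie within two kcal/mol. This reaction's own estimate, made without it, is 16.8 kcal/mol. The barrier from the calculation itself is 22.5 kcal/mol. This barrier lies inside the span in which eight of ten of the card's barriers lie. The estimate missed by 5.7 kcal/mol, too low; that is larger than the card's mean error of 2.6 kcal/mol. At the saddle point, for C7-C6 eight of ten of the card's reactions have 2.29 Å to 2.43 Å, the card estimates 2.35 Å, and the calculation gives 2.36 Å; for O5-C1 eight of ten of the card's reactions have 1.92 Å to 2.09 Å, the card estimates 2.02 Å, and the calculation gives 1.98 Å. As judged by how far its bonds have changed, the saddle point is early.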